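A: I have a nitrile oxide with a vinyl group and a ketone with two different side chains. What happens when the two meet, and how high is the climb?

B: Begin with the drawing, `C=C[C:2]#[N+:9][O-:7].COC[C:1](C(F)F)=[O:6]>>C=C[C:2]1=[N:9][O:7][C@@:1](COC)(C(F)F)[O:6]1`, and with the groups around the reacting atoms. On the left, C2 carries a vinyl group and is joined by a triple bond to N9. N9 bears the formal positive charge, and it is bonded to O7, which bears the formal negative charge. In the second molecule, C1 is a carbonyl carbon, double-bonded to O6. Two groups sit on C1: a methoxymethyl group, attached through its methylene carbon, and a difluoromethyl group, whose two fluorines share the carbon bonded to C1. No hydrogen sits on C1.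

The step drawn here, read from left to right, is a 1,3-dipolar cycloaddition of a nitrile oxide to a carbonyl group.

On the right of the arrow stands a five-membered ring made of C2, N9, O7, C1 and O6. Two bonds form, C2-O6 and O7-C1. C2-N9 drops to a double bond, and O6-C1 drops to a single bond. The carbon-carbon double bond of the vinyl group is drawn alike on both sides, and the two formal charges are absent from the drawing of the ring. C1 now bears four different groups.

The drawing names the bonds; the heights and distances along the way come from the calculation. From here on, energies are given in electronic energy at B3LYP-D3(BJ)/def2-SVP in the gas phase, unless something else is named, and a barrier is counted from the complex of the two partners. Likewise, bond orders are Wiberg bond orders in the IAO basis and charges are IAO charges.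

Look at the gap between C2 and O6 and the gap between O7 and C1: at 25% of the stretch of the path in which the bonds change the electronic energy at B3LYP-D3(BJ)/def2-SVP in the gas phase is 12.7 kcal/mol above the complex of the two partners, with C2-O6 at 2.21 Å (bond order 0.11), O7-C1 at 2.26 Å (0.15).

Where does the transition state lie? The transition state lies at 43% of the stretch of the path in which the bonds change.

How high is the barrier at that point? The calculation finds a barrier in electronic energy above the complex of the two partners at B3LYP-D3(BJ)/def2-SVP in the gas phase that comes to 15.5 kcal/mol. Beside it stands a barrier in electronic energy above the complex of the two partners at ωB97M-V/def2-TZVP//B3LYP-D3(BJ)/def2-SVP in the gas phase that comes to 15.1 kcal/mol.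

How far have the two forming bonds come in bond order at the transition state? The two forming bonds have made 29% of their change in bond order at the transition state, on average: by that measure (under 40% early, over 60% late) it is early; where it lies on the way, in per cent of the stretch, is another measure. The path runs in one stage.

Return to C2-O6 and O7-C1: at 49% of the stretch of the path in which the bonds change the electronic energy at B3LYP-D3(BJ)/def2-SVP in the gas phase is 15.0 kcal/mol above the complex of the two partners, with C2-O6 at 1.92 Å (bond order 0.37), O7-C1 at 2.05 Å (0.35).

At 49% of that stretch the path is not yet at its end: the energy there lies 42.3 kcal/mol above the minimum at the product end of the path. The step as a whole has a reaction energy in electronic energy between the minima at the two ends of the path at B3LYP-D3(BJ)/def2-SVP in the gas phase that comes to -27.3 kcal/mol. With the geometries unchanged, a better level, ωB97M-V/def2-TZVP, gives this step a reaction energy of -36.8 kcal/mol.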